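Bonds to make and break in `CCC(=O)[C:9](/[CH:8]=[CH:3]\[CH:5]=[CH:7]\C)=[C:1]=O>>CCC(=O)[C:9]1=[CH:8][CH:3]=[CH:5][C@@H:7](C)[C:1]1=O`: C1-C7 forms, joining the central ketene carbon to the end of the diene chain, and no bond breaks. In the same step C1-C9 drops to a single bond, C9-C8 rises to a double bond, C8-C3 drops to a single bond, C3-C5 rises to a double bond, and C5-C7 drops to a single bond.

The reactant is a ketene: C9 is double-bonded to C1, and C1 is double-bonded to its oxygen. C9 is the outer ketene carbon and carries a propanoyl group and the diene chain. That chain runs from C9 to C8, which is double-bonded to C3, then on to C5, which is double-bonded to C7. C7 is the end carbon of the chain and bears a methyl group and one hydrogen. C1 bears only C9 and its oxygen.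

The product is a cyclic ketone with a new six-membered ring of carbon atoms. Its C1 is now a ring carbonyl carbon, and its C7 is a ring stereocentre.

The numbers of 33 reactions of our own computing, each, as drawn, a six-electron ring closure of a dienylketene to a cyclohexa-2,4-dienone, stand together on a card (a summary in numbers, counted over reactions of one class) of this reaction's class; they all start from a dienylketene with an (E) methyl group on the diene's end carbon and a group on the ketene's outer carbon. At ωB97M-V/def2-TZVP//B3LYP-D3(BJ)/def2-SVP in the gas phase, all energies are electronic; a barrier counts from the minimum at the reactant end of the path. The card's barriers have a median of 8.9 kcal/mol; eight of ten lie between 4.7 kcal/mol and 10.9 kcal/mol. Estimating each member by the median of all the others gives a mean absolute error of 1.6 kcal/mol, and 67% of the members come out within two kcal/mol. For this reaction, left out of the count, the card says 8.9 kcal/mol. This reaction's calculated barrier is 10.0 kcal/mol. Of the card's barriers eight in ten fill a range, and this one lies inside it. By 1.1 kcal/mol the estimate is too low: a miss smaller than the card's mean error, 1.6 kcal/mol. At the saddle point, in eight of ten of the card's reactions C1-C7 measures between 2.16 Å and 2.32 Å; the card's estimate is 2.23 Å, the calculated length 2.18 Å.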